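Start with the drawing: `Br[C:2]([CH:8]=[CH2:9])=[CH2:5].FC(F)C[CH:3]=[O:7]>>FC(F)C[C@H:3]1[CH2:5][C:2](Br)=[CH:8][CH2:9][O:7]1`. One partner is `[CH2:9]=[CH:8][C:2](=[CH2:5])Br`, with bromine on C2, and C2 sits between C5 and C8. The other partner is the aldehyde `[O:7]=[CH:3]CC(F)F`, whose carbonyl is C3 and O7. C3 carries one hydrogen and a methylene, and on that methylene hangs the difluoromethyl group. Two bonds form, C5-C3 and C9-O7, and they close a ring of six atoms. In the drawn product C2-C8 rises to a double bond, while C5-C2 and C8-C9 each drop to a single bond. C3-O7 drops to a single bond as well. The bromine stays on C2.

Now the one change. The benzyl member uses `[O:7]=[CH:3]CCc1ccccc1`, where the same methylene on C3 carries a benzyl group in place of the difluoromethyl group. The change sits one methylene away from C3, on no reacting atom.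

What should that do to the barrier? The forecaster reasoned that the aldehyde would be the electron-poor partner. It expected a more electron-poor carbonyl to have a lower barrier. The forecaster thought the difluoromethyl group would pull on C3 through the methylene. It expected the benzene ring to do little to the carbonyl at that distance. The forecaster argued that the ring might offset part of this through dispersion with the diene. It judged that the pull would outweigh that contact. It expected the difluoromethyl member to have the lower barrier, and it guessed the size of the gap.

Convention for these notes: unless something else is named, an energy here is an electronic energy at ωB97M-V/def2-TZVP on geometries from B3LYP-D3(BJ)/def2-SVP in the gas phase and a barrier is counted from the separated molecules. On the direction of the effect, the blind forecast that the difluoromethyl member would have the lower barrier holds: the barrier in electronic energy above the separated molecules at ωB97M-V/def2-TZVP//B3LYP-D3(BJ)/def2-SVP in the gas phase for the benzyl member, 25.2 kcal/mol, is higher than that for the difluoromethyl member, 22.7 kcal/mol. The blind forecast of 1.5 kcal/mol for the gap by which the difluoromethyl member would lie below the other, both barriers taken in electronic energy above the separated molecules at ωB97M-V/def2-TZVP//B3LYP-D3(BJ)/def2-SVP in the gas phase, came out 1.0 kcal/mol too small, which counts as a hit. Read from one member to the other, the barrier in electronic energy above the separated molecules at ωB97M-V/def2-TZVP//B3LYP-D3(BJ)/def2-SVP in the gas phase of the difluoromethyl member lies 2.5 kcal/mol below that of the benzyl member.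

Next, each transition state. By bond order is meant the Wiberg bond order in the IAO basis, by charge the IAO charge, at B3LYP-D3(BJ)/def2-SVP. How far has C5-C3 come in each member, with the changed chain on C3? Then C9-O7: how far has that come, and what charges sit on C5, C9, C3 and O7? Here the two members are about the same in the share of its change in bond order that C5-C3 has made, the share of its change in bond order that C9-O7 has made, the charge on C5, the charge on C9, the charge on C3 and the charge on O7, all at the transition state. For the position along the path, the transition state is central in both members.

The ring ends up as `FC(F)C[C@H]1CC(Br)=CCO1` in the difluoromethyl member and as `BrC1=CCO[C@H](CCc2ccccc2)C1` in the benzyl member. For the whole step, the reaction energy in electronic energy between the separate, relaxed molecules of the two sides at ωB97M-V/def2-TZVP//B3LYP-D3(BJ)/def2-SVP in the gas phase for the difluoromethyl member, -31.5 kcal/mol, is lower than that for the benzyl member, -30.0 kcal/mol. For comparison, the barrier in electronic energy above the separated molecules at B3LYP-D3(BJ)/def2-SVP in the gas phase for the difluoromethyl member, 17.4 kcal/mol, is lower than that for the benzyl member, 19.3 kcal/mol.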